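Which bonds have to break and which have to change in `C[C:1]1(C)[CH:6]=[C:5](c2cccc(F)c2)[CH:2]=[CH:4][S:7]1>>C[C:1](C)=[CH:6]/[C:5](c1cccc(F)c1)=[CH:2]\[CH:4]=[S:7]`? One bond breaks, S7-C1, and the drawing shows no new bond between atoms that were apart. C1 carries two methyl groups and S7 on the left. C5 carries the fluorophenyl ring on both sides. S7-C4 rises to a double bond, C1-C6 rises to a double bond and C5-C2 rises to a double bond. C6-C5 drops to a single bond, and C2-C4 drops to a single bond. The sulfur ring on the left holds six atoms, and on the right that ring is gone.

The step drawn here, read from left to right, is a six-electron ring opening of a 2H-thiopyran, in which the bond from sulfur to the saturated ring carbon breaks, to an open-chain thiocarbonyl compound with a cis middle double bond.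

What has to be known now? How high is the saddle point between these two structures? From what point is that height counted? Does the figure stay put when the level of theory changes? And where does the step end?

A height means nothing until its terms are fixed: energies are given in electronic energy at ωB97M-V/def2-TZVP//B3LYP-D3(BJ)/def2-SVP in the gas phase, unless something else is named, and a barrier is counted from the reactant at its lowest located minimum. On those terms, the calculation assigns the step a 29.9 kcal/mol barrier in electronic energy above the reactant at its lowest located minimum at ωB97M-V/def2-TZVP//B3LYP-D3(BJ)/def2-SVP in the gas phase.

A sceptic asks next about the zero. Does the count change with its starting point? The path carries a 29.9 kcal/mol barrier in electronic energy above the minimum at the reactant end of the path at ωB97M-V/def2-TZVP//B3LYP-D3(BJ)/def2-SVP in the gas phase.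

One level is still one model, so the next thing to test is the level itself. What do other levels say about the same structures? Keeping the structures of the saddle point and of the minima on both sides as B3LYP-D3(BJ)/def2-SVP gave them, the barrier in electronic energy above the reactant at its lowest located minimum in the gas phase is 21.4 kcal/mol at B3LYP-D3(BJ)/def2-SVP, 27.6 kcal/mol at M06-2X/6-31G(d), 28.5 kcal/mol at M06-2X/def2-TZVP and 29.9 kcal/mol at ωB97M-V/def2-TZVP.

How far do the other levels stand from the one that produced the geometries? Set against B3LYP-D3(BJ)/def2-SVP, M06-2X/6-31G(d)//B3LYP-D3(BJ)/def2-SVP raises the barrier, counted from the reactant at its lowest located minimum, by 6.2 kcal/mol, both in electronic energy in the gas phase. For the second comparison, set against B3LYP-D3(BJ)/def2-SVP, M06-2X/def2-TZVP//B3LYP-D3(BJ)/def2-SVP raises the barrier, counted from the reactant at its lowest located minimum, by 7.1 kcal/mol, both in electronic energy in the gas phase.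

One question remains open: what lies at the far end of the path, once the ring has opened?

The step has a reaction energy of 16.7 kcal/mol in electronic energy between the minima at the two ends of the path at B3LYP-D3(BJ)/def2-SVP in the gas phase. The path closes with a reaction energy of 23.0 kcal/mol in electronic energy between the minima at the two ends of the path at ωB97M-V/def2-TZVP//B3LYP-D3(BJ)/def2-SVP in the gas phase.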